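Which bonds have to be made and broken in `COC/[N:8]=[C:2](C)/[CH:9]=[C:6](/C)[O:5][C:7](C)=O>>COC[N:8](/[C:2](C)=[CH:9]\[C:6](C)=[O:5])[C:7](C)=O`? There is exactly one of each: N8-C7 forms and O5-C7 breaks. So what is travelling? Look at C7, the carbonyl carbon of the acetyl group. On the left it hangs on O5, on the right it hangs on N8, and its methyl group and its own carbonyl oxygen come through unchanged. C7 is the one atom that changes partner.

How are the two ends of this transfer connected? Follow the chain from the oxygen: O5 is bonded to C6, C6 to C9, C9 to C2, and C2 to N8. The acetyl group therefore passes between the two ends of a five-atom chain. Those atoms stay linked in the same sequence, but the double bonds do not stay where they are. On the left you see one double bond between N8 and C2 and another between C9 and C6. On the right, N8-C2 drops to a single bond, C2-C9 rises to a double bond, C9-C6 drops to a single bond, and C6-O5 rises to a double bond.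

What does that mean for each end? O5 begins as the ester oxygen, bonded to both C6 and C7, and ends as a carbonyl oxygen on C6 alone. N8 begins with two neighbours, C2 and the methylene carbon of the methoxymethyl group, and ends with three, so the nitrogen of the product is an amide nitrogen.

And what stays out of it? The methoxymethyl group on N8, the methyl groups on C2 and C6, and the hydrogen on C9 all keep their places. You are left with one acetyl transfer and a relay of double bonds along the chain. How high is the barrier for that?

Energies are electronic, at B3LYP-D3(BJ)/def2-SVP; the barrier is counted from the minimum at the reactant end of the path; each number in a solvent rests on single points at the gas-phase geometries and is set against the gas phase; 0.5 kcal/mol or less counts as about the same. For the acetyl transfer from O5 to N8, the calculation finds a barrier of 4.6 kcal/mol in the gas phase. The conductor-like model lowers the barrier by 1.6 kcal/mol in acetonitrile and lowers it by 0.9 kcal/mol in toluene. SMD lowers the barrier by 1.8 kcal/mol in acetonitrile and lowers it by 1.0 kcal/mol in toluene. The conductor-like model and SMD lie within 0.5 kcal/mol of each other in the barrier, for each solvent. The charges are IAO charges. The labelled atoms are, as drawn, N8 and C2 of the carbon-nitrogen double bond, C9 and C6 of the carbon-carbon double bond, O5 on C6, and the acetyl carbon C7, and at them N8-C7 forms, O5-C7 breaks, C2-C9 and C6-O5 rise to a double bond, and N8-C2 and C9-C6 drop to a single bond. Signs aside, the labelled atoms bear about as much charge at the transition state as at the reactant end of the path. Of every 100 steps computed alike whose labelled atoms bear about as much charge, signs aside, at the transition state, acetonitrile in the conductor-like model lowers the barrier in 48, leaves it about the same in 35 and raises it in 17: this step is one of the 48 with the lower barrier; in SMD acetonitrile lowers this step's barrier.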